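`[BH3-:8][NH3+:3].CC(C)(c1ccco1)[CH:9]=[O:2]>>[BH2:8][NH2:3].CC(C)(c1ccco1)[CH2:9][OH:2]`

`[BH3-:8][NH3+:3].CCOC(C)(C)[CH:9]=[O:2]>>[BH2:8][NH2:3].CCOC(C)(C)[CH2:9][OH:2]`

One class holds both reactions shown: taken from left to right as drawn, either one is a transfer of two hydrogens from an amine borane to a carbonyl group.

One group is all that separates the two drawings: the 2-furyl member carries a 2-furyl ring where the ethoxy member carries an ethoxy group. On the left-hand side of each reaction stand two molecules. One is the amine borane, with three hydrogens on B8, three on N3, and formal charges of minus on B8 and plus on N3. The other is an aldehyde, with its carbonyl group at C9 and O2. On the right-hand side stand two molecules again: a neutral boron-nitrogen compound with two hydrogens each on B8 and N3, and a primary alcohol, whose C9 carries the former H8 and whose O2 carries the former H3. The right-hand side has two bonds that the left-hand side lacks, H3-O2 and H8-C9. Two bonds of the left-hand side are gone, H3-N3 and B8-H8. C9-O2 drops to a single bond. The changed group sits on neither C9 nor O2. It stands on the carbon next to C9, and this is its place on both sides of either reaction. The 2-furyl ring is bound there through a ring carbon, the ethoxy group through its oxygen.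

At neither level is a structure relaxed again: reactants and products stand as optimised at B3LYP-D3(BJ)/def2-SVP; one definition serves both members: right-hand side less left-hand side, taken between the separate, relaxed molecules of the two sides; lower means further towards the negative; at 1.0 kcal/mol or less apart, two reaction energies are too close to call; gas phase and electronic energy are common to the four reaction energies.

At B3LYP-D3(BJ)/def2-SVP the 2-furyl member shows a reaction energy of -23.9 kcal/mol, the ethoxy member one of -25.1 kcal/mol; the two differ by 1.2 kcal/mol, with the ethoxy member the lower.

Taken at B3LYP-D3(BJ)/def2-TZVP, the reaction energy is -23.7 kcal/mol in the 2-furyl member's case and -24.9 kcal/mol in the ethoxy member's; the two differ by 1.2 kcal/mol, with the ethoxy member the lower.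

Subtracting the 2-furyl member's reaction energy from the ethoxy member's gives the energy of a formal exchange: the ethoxy member's reaction forwards, the 2-furyl member's backwards.

Putting B3LYP-D3(BJ)/def2-TZVP in place of B3LYP-D3(BJ)/def2-SVP shifts the 2-furyl member's reaction energy by +0.2 kcal/mol and the ethoxy member's by +0.2 kcal/mol: the difference stays at -1.2 kcal/mol, the same to the tenth.

In this class, where 271 pairs of 249 reactions are counted, 0.4 kcal/mol is the median size of a difference's change, 0.5 kcal/mol that of a reaction energy's shift; in eight pairs out of ten the change is 1.0 kcal/mol or less; a lower member is named at B3LYP-D3(BJ)/def2-SVP in 198 pairs; at B3LYP-D3(BJ)/def2-TZVP that member stays lower in 187, gives way in none, and the call is too close in 11; this pair was itself counted.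

Given a further pair from this class, carry the difference at B3LYP-D3(BJ)/def2-SVP over unchanged; eight times out of ten the difference at B3LYP-D3(BJ)/def2-TZVP lies within 1.0 kcal/mol of that; the ranking is kept in 187 of 198 ranked pairs; one reaction energy alone shifts by 0.5 kcal/mol in the median, more than the 0.4 kcal/mol of a difference but short of double; agreement between the two settings is counted; the accuracy of either level is a separate matter.

The rule holds exactly here: the difference is the same to the tenth at both settings; and the ethoxy member keeps the lower reaction energy from B3LYP-D3(BJ)/def2-SVP to B3LYP-D3(BJ)/def2-TZVP.

How often such an estimate holds was counted on some computed cases of the class; for further cases it may hold less often.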